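`CO/[CH:9]=[CH:2]/[CH2:8][B:1](Cl)Cl>>CO[C@@H:9]([CH:2]=[CH2:8])[B:1](Cl)Cl`

`N#CC/[CH:9]=[CH:2]/[CH2:8][B:1](Cl)Cl>>N#CC[C@H:9]([CH:2]=[CH2:8])[B:1](Cl)Cl`

Each of the two reactions drawn here, read from left to right, is a 1,3-borotropic shift of an allylboron compound.

The one change between the two structures is the group on C9, directly on the atom that takes up the new bond to boron: a methoxy group, joined through its oxygen, in the methoxy member, and a cyanomethyl group, joined through its methylene carbon, in the cyanomethyl member. Each reactant carries a dichloroboryl group, B1 with its two chlorines, on the methylene carbon C8; C8 is bonded to C2, and C2 is double-bonded to C9. In both reactions the B1-C9 bond forms and the B1-C8 bond breaks, which takes boron from one end of the three-carbon chain to the other. C2-C9 drops to a single bond, and C8-C2 rises to a double bond. In each product, C9 is a stereocentre carrying boron, hydrogen, the varied group and a vinyl group made up of C2 and C8.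

The geometries come from B3LYP-D3(BJ)/def2-SVP for both kinds of energy, the harmonic frequencies from the same level; the barriers are given at B3LYP-D3(BJ)/def2-SVP, in the gas phase, all of them; a barrier means, for both members, the height above the reactant at its lowest located minimum; gaps of 1.0 kcal/mol or less are left uncalled; zero-point-corrected means that the zero-point energy of the harmonic vibrations is added to the electronic energy.

The methoxy member comes to a barrier of 33.4 kcal/mol in electronic energy, the cyanomethyl member to one of 24.7 kcal/mol, a gap of 8.7 kcal/mol with the cyanomethyl member as the lower.

The barriers in the zero-point-corrected energy are 32.6 kcal/mol for the methoxy member and 24.7 kcal/mol for the cyanomethyl member: the cyanomethyl member has the lower barrier, by 7.9 kcal/mol.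

The change from electronic energy to the zero-point-corrected energy moves the methoxy member's barrier by -0.8 kcal/mol and the cyanomethyl member's by 0.0 kcal/mol: the gap (the cyanomethyl member's barrier less the methoxy member's) goes from -8.7 kcal/mol to -7.9 kcal/mol and so moves by 0.8 kcal/mol.

Among 130 counted pairs that 95 reactions of the class form, the median size of a barrier's move is 0.5 kcal/mol, that of a gap's move 0.3 kcal/mol; 0.6 kcal/mol or less is the move of eight gaps in ten; where the gap is called in electronic energy, in 88 pairs, the order holds in the zero-point-corrected energy in 72, turns in none and is too close to call in 16; this pair is among those counted.

Where a further pair of the class comes in, take the gap in electronic energy as the estimate of the gap in the zero-point-corrected energy, usually to within 0.6 kcal/mol; a single barrier moves further, though by less than twice as much: 0.5 kcal/mol in the median against 0.3 kcal/mol; none of these numbers says how accurate the harmonic treatment is.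

For this pair the gap's move is 0.8 kcal/mol: beyond the 0.6 kcal/mol that covers eight cases of ten; the pair's order holds: the cyanomethyl member has the lower barrier in electronic energy and in the zero-point-corrected energy.

How often such an estimate holds was counted on some computed cases of the class; for further cases it may hold less often.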